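`C=CC[N+:9](=[CH2:2])[O-:7].N#C/[CH:6]=[CH:4]/C#N`

Five atoms make up the ring in which the bonds change: C2, N9, O7, C4 and C6. I write the step down: `C=CC[N+:9](=[CH2:2])[O-:7].N#C/[CH:6]=[CH:4]/C#N>>C=CC[N:9]1[CH2:2][C@@H:6](C#N)[C@H:4](C#N)[O:7]1`. N9 carries a positive formal charge and holds a double bond to C2 and a single bond to O7. O7 carries the negative charge. C6 and C4 share a double bond, and each bears a cyano group. C2-C6 forms. O7-C4 forms. C2-N9 drops to a single bond. C6-C4 drops to a single bond. The carbon chain on N9 stays outside the ring, and its own double bond stays untouched. The step drawn here, read from left to right, is a 1,3-dipolar cycloaddition of a nitrone to an alkene.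

Now the open questions. How high is the saddle point? From which zero do I count it? What happens to the number when I change the kind of energy?

I fix my terms now: what follows is electronic energy at ωB97M-V/def2-TZVP on geometries from B3LYP-D3(BJ)/def2-SVP in the gas phase, with each barrier counted from the separated molecules, wherever nothing else is named. On that footing the step has a barrier that comes to 3.1 kcal/mol above the separated molecules, in electronic energy at ωB97M-V/def2-TZVP//B3LYP-D3(BJ)/def2-SVP in the gas phase.

I take this bare number and dress it one term at a time. Zero-point energy is the vibrational energy that a molecule keeps even in its ground state. With that term in, I write a barrier that comes to 5.1 kcal/mol above the separated molecules, in electronic energy with zero-point energy at ωB97M-V/def2-TZVP//B3LYP-D3(BJ)/def2-SVP in the gas phase. Enthalpy is my next stop, and there the step shows a barrier that comes to 4.2 kcal/mol above the separated molecules, in enthalpy at ωB97M-V/def2-TZVP//B3LYP-D3(BJ)/def2-SVP in the gas phase. Then I reach a barrier that comes to 18.2 kcal/mol above the separated molecules, in free energy (harmonic, 1 atm) at ωB97M-V/def2-TZVP//B3LYP-D3(BJ)/def2-SVP in the gas phase. I change the treatment of the low modes and note a barrier that comes to 18.4 kcal/mol above the separated molecules, in free energy (low modes after Grimme, 1 atm) at ωB97M-V/def2-TZVP//B3LYP-D3(BJ)/def2-SVP in the gas phase. I go back to the harmonic treatment, change the standard state and write a barrier that comes to 16.3 kcal/mol above the separated molecules, in free energy (harmonic, 1 M) at ωB97M-V/def2-TZVP//B3LYP-D3(BJ)/def2-SVP in the gas phase. Both changes at once leave me with a barrier that comes to 16.5 kcal/mol above the separated molecules, in free energy (low modes after Grimme, 1 M) at ωB97M-V/def2-TZVP//B3LYP-D3(BJ)/def2-SVP in the gas phase.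

Up to here my zero has been the separated molecules. The two partners also form a complex, and that minimum is a starting point of its own. I move my zero there and write a barrier that comes to 11.8 kcal/mol above the complex of the two partners, in electronic energy at ωB97M-V/def2-TZVP//B3LYP-D3(BJ)/def2-SVP in the gas phase. I keep that zero for one further entry, a barrier that comes to 14.3 kcal/mol above the complex of the two partners, in free energy (harmonic, 1 atm) at ωB97M-V/def2-TZVP//B3LYP-D3(BJ)/def2-SVP in the gas phase.

How far apart do the two zeros lie? Counted from the complex of the two partners the barrier in electronic energy at B3LYP-D3(BJ)/def2-SVP in the gas phase is 11.9 kcal/mol higher than counted from the separated molecules. The depth of the complex is no sharp number here: in a double-zeta basis close partners borrow each other's basis functions, and that lowers both the complex and the transition state by a few kcal/mol against the separated molecules.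

Now I turn to where the step leads. The step shows a -14.3 kcal/mol reaction energy between the minima at the two ends of the path, in electronic energy at B3LYP-D3(BJ)/def2-SVP in the gas phase. It has a -23.7 kcal/mol reaction energy between the minima at the two ends of the path, in electronic energy at ωB97M-V/def2-TZVP//B3LYP-D3(BJ)/def2-SVP in the gas phase.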